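How high is the barrier of the step `C[S:4][O:3][CH2:1][C:2]#[C:7]C1CCC1>>C[S@:4](=[O:3])[C:7](C1CCC1)=[C:2]=[CH2:1]`, and what should I allow for on a next step like it?

C7-S4 has to form and C1-O3 has to break. The step drawn here, read from left to right, is a [2,3]-sigmatropic rearrangement of a propargylic sulfenate to an allenyl sulfoxide. The reactant is an open chain: a methyl group on S4, then O3, then the methylene carbon C1, then C2, which is joined by a triple bond to C7. C7 carries a cyclobutyl group, a ring of four carbons. S4 has two single bonds, one to the methyl carbon and one to O3. At the saddle point, the reacting atoms C1, C2, C7, S4 and O3 form a ring of five atoms. In the product, S4 bears the methyl group, O3 and C7, and O3 is bonded to no carbon. C2-C1 rises to a double bond, C7-C2 drops to a double bond and O3-S4 rises to a double bond. C2 is the centre of an allene, with C1 as its methylene end.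

The geometries come from B3LYP-D3(BJ)/def2-SVP; the barriers, electronic energies in the gas phase, count from the reactant at its lowest located minimum. This step's barrier reads 25.3 kcal/mol at M06-2X/def2-TZVP and 22.9 kcal/mol at ωB97M-V/def2-TZVP, a move by -2.4 kcal/mol. The class's own record, 138 steps computed alike: a median move of -1.9 kcal/mol, eight of ten from -2.5 kcal/mol to -1.2 kcal/mol: this step lies inside that span. The barrier at ωB97M-V/def2-TZVP of a next step computed alike is estimated by its barrier at M06-2X/def2-TZVP with the class's median added, give or take 0.7 kcal/mol: for eight of ten or more of the counted steps the allowance was enough. This step's own barriers, 25.3 kcal/mol at M06-2X/def2-TZVP and 22.9 kcal/mol at ωB97M-V/def2-TZVP, differ by 2.4 kcal/mol; with the median added the sum reads 23.4 kcal/mol and misses by 0.5 kcal/mol: within the allowance. This step is itself among the 138 steps counted.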